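At the saddle point of `C[C:1]1=[CH:5][C:9]2(C)C(=O)C[C:8]12N>>C[C:1]1=[C:8](N)CC(=O)[C:9](C)=[CH:5]1` the bonds change in a ring of four reacting atoms, C1, C5, C9 and C8. This step is classed by the bonds that change in it: a carbon-carbon bond breaks, two carbon-carbon single bonds become double bonds and a carbon-carbon double bond becomes a single bond; the other members are steps that start from one molecule, taken from a public data set and computed anew, that share this pattern. For the class it counts which bonds change and which of them share an atom, nothing else in the molecule; no member has more than 10 non-hydrogen atoms. The reactant is a bicyclic amino ketone: two four-membered rings share the bond C8-C9. One of them is a cyclobutene, closed by C1, C5, C9 and C8, with its double bond between C1 and C5. The other runs from C8 through a methylene carbon and a carbonyl carbon to C9, so the carbonyl carbon is bonded to C9 and the methylene carbon to C8. C1 carries a methyl group and C5 a single hydrogen. C9, a carbon with four carbon neighbours, bears a methyl group; C8 bears the amino group and has three carbon neighbours. In the step the shared bond C8-C9 breaks. C1-C5 drops to a single bond, while C8-C1 and C9-C5 each rise to a double bond. The product has one ring of six members, in which the methylene and carbonyl carbons link C8 and C9 on one side and C1 and C5 link them on the other. On its new double bonds C8 bears the amino group and the methylene carbon, C9 the methyl group and the carbonyl carbon, C1 its methyl group and C5 its hydrogen. One level throughout, B3LYP-D3(BJ)/def2-SVP, gas phase, geometries and harmonic frequencies included; in this class one molecule passes through the saddle point; each barrier is taken from the minimum at the reactant end of the path. No vibration is ever at rest; what all of them keep at absolute zero is the zero-point energy, and its change enters the barrier. In electronic energy the barrier is 11.6 kcal/mol, with zero-point energy 11.0 kcal/mol: this step's correction comes to -0.6 kcal/mol. Over 35 counted steps of the class: a median correction of -1.6 kcal/mol, -2.1 kcal/mol to -1.2 kcal/mol for four in five; this step's correction lies over that range. On a further step of the class take 1.6 kcal/mol off the electronic barrier and keep a margin of 0.5 kcal/mol: that held in at least four of five counted steps. Here: 10.0 kcal/mol with the median correction, 11.0 kcal/mol by the calculation: 1.0 kcal/mol apart, outside the margin.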